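`COC(=O)[N-:7][N+:3](C)=[CH2:9].CO[C:8]#[CH:5]>>COC(=O)[N:7]1[N:3](C)[CH2:9][CH:5]=[C:8]1OC`

`COC(=O)[N-:7][N+:3](C)=[CH2:9].C[C:8]#[CH:5]>>COC(=O)[N:7]1[N:3](C)[CH2:9][CH:5]=[C:8]1C`

The two reactions drawn here belong to one class: read from left to right, each is a 1,3-dipolar cycloaddition of an azomethine imine to an alkyne.

Both the methoxy member and the methyl member start from the same azomethine imine, `[CH2:9]=[N+:3](C)[N-:7]C(=O)OC`. Its chain of three atoms runs from N7, which carries the negative formal charge and a methoxycarbonyl group, through N3, which carries the positive formal charge and a methyl group, to the methylene carbon C9, doubly bonded to N3. The other molecule in each reaction is a terminal alkyne with the triple bond C5-C8, in which C5 bears the hydrogen. In both members two bonds form, C9-C5 and N7-C8, and no bond breaks. C9-N3 drops to a single bond, and C5-C8, triple in the alkyne, is a double bond in the product. The one group that is changed stands on C8, an atom that gains a bond: the methoxy member has a methoxy group there, bound through its oxygen, in `[CH:5]#[C:8]OC`, and the methyl member has a methyl group there, in `[CH:5]#[C:8]C`. Each product is a neutral molecule with a five-membered ring. The ring runs N7, N3, C9, C5, C8, and the changed group stays on C8, next to N7: `COC(=O)N1C(OC)=CCN1C` for the methoxy member and `COC(=O)N1C(C)=CCN1C` for the methyl member.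

The kind of energy and the medium stay the same throughout: electronic energy, in the gas phase; for either member a barrier is the height above the separated molecules; at 1.0 kcal/mol or less a gap counts as too close to call; each structure is the one optimised at B3LYP-D3(BJ)/def2-SVP, whatever the level of its energy.

At M06-2X/def2-TZVP the barrier is 6.7 kcal/mol for the methoxy member and 8.2 kcal/mol for the methyl member; the methoxy member's is the lower by 1.5 kcal/mol.

The methoxy member's barrier stands at 5.6 kcal/mol and the methyl member's at 7.0 kcal/mol at ωB97M-V/def2-TZVP; between the two lies a gap of 1.4 kcal/mol, the methoxy member being the lower.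

Set against M06-2X/def2-TZVP, ωB97M-V/def2-TZVP moves the methoxy member's barrier by -1.1 kcal/mol and the methyl member's by -1.2 kcal/mol; with its sign, as the methyl member's barrier less the methoxy member's, the gap reads +1.5 kcal/mol and then +1.4 kcal/mol: a move of 0.1 kcal/mol.

Taking the counted pairs of the class together, 158 pairs of 167 reactions, a barrier's move has a median size of 1.0 kcal/mol, a gap's move one of 0.2 kcal/mol, and eight of ten gaps move by no more than 0.3 kcal/mol; among the 119 pairs with a called gap at M06-2X/def2-TZVP the order is the same at ωB97M-V/def2-TZVP for 119, the other way round for none and too close to call for none; this pair is one of those counted.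

Turning to a further pair of the class, take the gap at M06-2X/def2-TZVP as the estimate of the gap at ωB97M-V/def2-TZVP, usually to within 0.3 kcal/mol; the barriers themselves move at least twice as far: 1.0 kcal/mol in the median against 0.2 kcal/mol; none of these numbers says how accurate either level is.

Here the gap moves by 0.1 kcal/mol, which is within the allowance of 0.3 kcal/mol; and the order stands: the lower barrier is the methoxy member's at M06-2X/def2-TZVP and at ωB97M-V/def2-TZVP.

How often such an estimate holds was counted on some computed cases of the class; for further cases it may hold less often.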